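`[H]/N=[C:7](/C)[C:1](C)(C)[NH:8][CH3:3]`

How large is the correction on the barrier of the step below, which way does it run, and what margin belongs on a further step of its class? The reacting atoms carry these groups as drawn: C7 is an imine carbon bearing a methyl group and the imine nitrogen, C1 beside it is a quaternary carbon bearing two methyl groups and the amine nitrogen N8, and N8 bears one hydrogen and the methyl carbon C3, of whose three hydrogens one is H3. The step is drawn as `[H]/N=[C:7](/C)[C:1](C)(C)[NH:8][CH3:3]>>C[C-:1](C)[NH+:8]=[CH2:3].[H]/N=[CH:7]/C`. The bonds that change in this step: a carbon-hydrogen bond forms, a carbon-carbon bond breaks, a carbon-hydrogen bond breaks and a carbon-nitrogen single bond becomes a double bond; the members of its class, steps that start from one molecule, drawn from two public data sets and recomputed here, share this pattern. The class takes in which changing bonds share an atom and leaves out all else in a structure; in size the members go up to 10 non-hydrogen atoms. The reactant `[H]/N=[C:7](/C)[C:1](C)(C)[NH:8][CH3:3]` is one open-chain molecule holding an amine and an imine, and two molecules result. C1-C7 breaks and C3-H3 breaks, while the new bond C7-H3 forms. C7 is shared by C1-C7 and C7-H3, and H3 by C3-H3 and C7-H3. The product `[H]/N=[CH:7]/C` is ethanimine, whose C7 now bears the former H3 in place of C1. In the product `[CH2:3]=[NH+:8][C-:1](C)C`, C1 bears a negative formal charge, and N8 bears a positive formal charge and a double bond to a methylene end. The two barriers are taken from the minimum at the reactant end of the path; one level serves throughout, B3LYP-D3(BJ)/def2-SVP in the gas phase, for geometries and harmonic frequencies too; in this class one molecule passes through the saddle point. To the electronic barrier is added the change in zero-point energy, the energy that a molecule's vibrations keep even at absolute zero. With zero-point energy the barrier of this step reads 60.0 kcal/mol, in electronic energy 64.4 kcal/mol: they differ by the correction, -4.4 kcal/mol. -5.8 kcal/mol is the median correction over 69 of the class's steps, and -6.5 kcal/mol to -4.4 kcal/mol holds four in five of them; the step told here lies at the upper end of that range. To estimate a further step of this class, take 5.8 kcal/mol off its electronic barrier and expect to be within 1.4 kcal/mol, as for at least four in five counted steps. Applied here the rule yields 58.6 kcal/mol, the calculation 60.0 kcal/mol; that leaves 1.4 kcal/mol, which is inside the margin. With the geometries unchanged, a better level, ωB97M-V/def2-TZVP, gives this step an electronic barrier of 73.3 kcal/mol.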